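At the reactant end of the path two intact molecules face each other: the alkene `C[CH:10]=[CH2:9]` and the peroxy acid `FC(F)(F)[C:3](=[O:1])[O:2][OH:4]`. In the alkene, C9 is the methylene end and C10 carries the methyl group. In the peroxy acid, the carbonyl carbon C3 bears the trifluoromethyl group, the carbonyl oxygen O1 and the oxygen O2; O2 is joined to the terminal oxygen O4, and O4 holds H4. The products are the epoxide `C[C@@H:10]1[CH2:9][O:4]1`, a three-membered ring, and the acid `FC(F)(F)[C:3]([OH:1])=[O:2]`.

Reading the two sides against each other gives the list of changes. O4 is handed to the alkene: C9-O4 forms and C10-O4 forms, while C9-C10 drops to a single bond. O4 leaves its old neighbours: O4-O2 breaks and O4-H4 breaks. The hydrogen ends on the former carbonyl oxygen, where H4-O1 forms. Within the carboxyl group, O2-C3 rises to a double bond and C3-O1 drops to a single bond.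

The drawn structures leave several matters open. Do the two new bonds from O4 to carbon close as a pair, or one after the other? Where does the hydrogen transfer stand in relation to the oxygen transfer? Where on the path does the transition state lie, and how high is it?

Two conventions are needed for what comes next. On bonding, by bond order is meant the Wiberg bond order in the IAO basis. On energies, unless something else is named, an energy here is an electronic energy at B3LYP-D3(BJ)/def2-SVP in the gas phase, and a barrier is counted from the complex of the two partners.

The place to begin is close to the start of the stretch, where the points of interest are the separation of O4 from the two alkene carbons and the state of the peroxide linkage: at 3% of the stretch of the path in which the bonds change the electronic energy at B3LYP-D3(BJ)/def2-SVP in the gas phase is 8.3 kcal/mol above the complex of the two partners, with C9-O4 at 2.45 Å (bond order 0.07), C10-O4 at 2.43 Å (0.06), H4-O1 at 1.81 Å (0.08), O4-H4 at 0.99 Å (0.77), O4-O2 at 1.51 Å (0.87).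

The next thing to look at is the top of the profile, with attention to the same five contacts, in particular to the pair of distances from O4 to carbon and to the position of H4 between its two oxygen atoms. In the calculation, at 33% of that stretch the energy is 14.3 kcal/mol, with C9-O4 at 2.13 Å (bond order 0.29), C10-O4 at 2.13 Å (0.26), H4-O1 at 1.72 Å (0.12), O4-H4 at 1.00 Å (0.74), O4-O2 at 1.80 Å (0.54). As to its location, judged by how far the bond changes have come, the transition state is early.

On the question of the two ring-closing bonds, along the path C9-O4 and C10-O4 change together. For the hydrogen, the two bonds concerned are those to O4 and to O1, and along the path H4-O1 and O4-H4 change together. How does this pair relate to the oxygen transfer? The computed path shows that along the path O4-H4 lags behind O4-O2, and that along the path C9-O4 changes before H4-O1. For the path as a whole, along the path the bonds change in one stage.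

What remains is the height of the step. The geometry's own level yields a barrier in electronic energy above the complex of the two partners at B3LYP-D3(BJ)/def2-SVP in the gas phase that comes to 14.3 kcal/mol. A single-point treatment on the same geometries returns a barrier in electronic energy above the complex of the two partners at ωB97M-V/def2-TZVP//B3LYP-D3(BJ)/def2-SVP in the gas phase that comes to 22.4 kcal/mol.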